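The bonds that have to be made and broken are named by the atom labels of the reaction as drawn, `[CH3:5][OH:3].C1COC(C[CH:6]=[O:8])O1>>[CH2:5]=[O:3].C1COC(C[CH2:6][OH:8])O1`. As drawn, from left to right, this step is an uncatalysed transfer of two hydrogens from an alcohol to a carbonyl group. The alcohol is methanol, `[CH3:5][OH:3]`, with one carbon, C5, joined to one oxygen, O3, by a single bond. C5 bears three hydrogens, among them H5, and beyond its hydrogens it carries nothing but O3. O3 bears one hydrogen, H3. The carbonyl partner is an aldehyde, `[O:8]=[CH:6]CC1OCCO1`. Its carbonyl carbon, C6, is double-bonded to O8 and bears one hydrogen and a methylene group. That methylene group links C6 to a carbon of a five-membered ring. This ring carbon stands between the two ring oxygens, and two methylene carbons complete the ring. No atom of the ring carries a label, and none of its bonds is on the list of bonds that change. Two bonds form, H5-C6 and H3-O8, and two bonds break, H5-C5 and O3-H3. H5 is bonded to carbon on both sides of the arrow, to C5 on the left and to C6 on the right. H3 is bonded to oxygen on both sides, to O3 on the left and to O8 on the right. C5-O3 rises to a double bond, and C6-O8 drops to a single bond. All four species as drawn are neutral, and no further molecule stands in the equation. On the right stand formaldehyde, `[CH2:5]=[O:3]`, in which C5 bears two hydrogens and a double bond to O3, and a new alcohol, `[OH:8][CH2:6]CC1OCCO1`, in which C6 has gained H5 and O8 bears the former H3 as a hydroxyl group. In this class two molecules meet at the saddle point; level, geometries and harmonic frequencies: B3LYP-D3(BJ)/def2-SVP; ideal gases, 298.15 K, 1 atm each; barriers count from the separated molecules. The Gibbs free energy of activation is the electronic barrier plus the changes in zero-point energy and thermal enthalpy, plus the entropy term, which is minus the temperature times the change in entropy. A correction of +9.7 kcal/mol leads from 19.8 kcal/mol in electronic energy to 29.5 kcal/mol in free energy. By itself the entropy term is +12.9 kcal/mol: two molecules that moved freely are one unit at the saddle point, and that motion is now vibration. Over 91 counted reactions of the class: a median of +9.7 kcal/mol, +8.9 kcal/mol to +10.4 kcal/mol for four in five; here it lies inside that range. A margin of 0.8 kcal/mol around the electronic barrier plus 9.7 kcal/mol took in at least four in five of these reactions: keep it for a further reaction. Here: 19.8 kcal/mol plus 9.7 kcal/mol makes 29.5 kcal/mol, against 29.5 kcal/mol computed: 0.0 kcal/mol apart, inside the margin. This step's electronic barrier is better taken from ωB97M-V/def2-TZVP, which on the same geometries gives 29.3 kcal/mol.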